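`C(Cc1[n+]([O-:4])c2ccc(N)c(C(=O)[O-])c2nc1Oc1ccc(cc1)-c1ccccc1-c1nn[nH]n1)CC.[CH3:8][Br:5]`

What does it cost the oxygen O4 of this large substrate to take a methyl group from bromomethane? The step as drawn is `C(Cc1[n+]([O-:4])c2ccc(N)c(C(=O)[O-])c2nc1Oc1ccc(cc1)-c1ccccc1-c1nn[nH]n1)CC.[CH3:8][Br:5]>>c12c(c(C([O-])=O)c(cc2)N)nc(Oc2ccc(-c3c(-c4nn[nH]n4)cccc3)cc2)c([n+]1[O:4][CH3:8])CCCC.[Br-:5]`. The step is a halide displacement at carbon by an anion.

The structures give the reader a good deal. O4 carries a formal negative charge and is bonded to a ring nitrogen with a formal positive charge, in a six-membered ring fused to a benzene ring. The butyl group sits on the ring carbon next to that nitrogen. The carbon beyond it bears an aryloxy group, which carries a biphenyl unit ending in a tetrazole ring. A carboxylate group on the fused benzene ring holds a second formal negative charge. Two bonds change: O4-C8 forms and C8-Br5 breaks, and bromide is released.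

The two outer pictures frame the question. The bromomethane has C8-Br5 measuring 1.95 Å in the path's first minimum. The product has O4-C8 at 1.46 Å at the product end of the path. How long are these two bonds at the transition state, and do the three reacting atoms lie in a line? The transition state has lengths of 1.83 Å for O4-C8 and 2.54 Å for C8-Br5 at the saddle point, with an angle O4-C8-Br5 of 177° in the transition structure.

How far has each bond changed in that structure? GFN2-xTB yielded charges and Wiberg bond orders. The two reacting bonds show a bond order of 0.50 for O4-C8 in the transition state and a bond order of 0.40 for C8-Br5.

Which partner supplies electrons to the other? The substrate has given up charge at the transition state, and the bromomethane has taken up charge at the saddle point.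

That leaves the opening question of cost. OrbMol v2 (a neural network potential) gave energies and geometries. Throughout, values are gas-phase free energy (low modes treated after Grimme, 1 atm and 298 K), measured from the complex of the two partners, except where stated. For this step the computation returns a barrier that comes to 27.4 kcal/mol. The path began from one starting conformer. The potential was trained to match ωB97M-V/def2-TZVPD.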